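Two bonds to hydrogen carry the change in the reaction `C[C:5]#[N+:3][C-:4](c1ccc(Br)cc1)[CH:6]=[C:1](C)[CH3:2]>>C/[CH:5]=[N:3]/[C:4](c1ccc(Br)cc1)=[CH:6]\[C:1](C)=[CH2:2]`: H2-C5 has to be made and H2-C2 has to be broken. As drawn, from left to right, this step is a [1,6] shift of hydrogen from a methyl group, cis to the dipole on the far carbon of the vinyl group, to the nitrile carbon of a C-vinyl nitrile ylide, giving a 2-azatriene. The reactant is neutral overall and bears two formal charges on neighbouring atoms, a positive charge on the nitrogen N3 and a negative charge on the carbon C4. N3 is joined to C5 by a triple bond, and C5 carries a methyl group and no hydrogen. C4 carries a para-bromophenyl group and is bonded to C6, a carbon with one hydrogen of its own. C6 is joined by a double bond to C1, which bears two methyl groups. One of these methyl groups is C2, the carbon that holds H2. The chain from C2 through C1, C6, C4 and N3 to C5 has six atoms, with the departing hydrogen at one end and the receiving carbon at the other. In the product, C2-C1 rises to a double bond, and C2 is a methylene end with two hydrogens. C1-C6 drops to a single bond. C6-C4 rises to a double bond. The triple bond of the reactant appears as a carbon-nitrogen double bond, and C5 now bears the former H2 beside its methyl group. N3 has a double bond on one side and a single bond on the other, and the product bears no formal charges. All barriers rest on electronic energies from B3LYP-D3(BJ)/def2-SVP; the zero of every barrier is the reactant at its lowest located minimum; nothing was optimised in a solvent model: the gas-phase geometries are kept, and the energy in such a model is computed on them as they are. In a conductor-like polarizable continuum model of acetonitrile this step's barrier is 11.5 kcal/mol; in the SMD (solvation model based on density) continuum model of acetonitrile it is 12.0 kcal/mol: the change of model shifts the barrier by +0.5 kcal/mol. Across the 166 steps counted in this class, a median shift of +0.6 kcal/mol is found, and a span of +0.5 kcal/mol to +0.8 kcal/mol for eight of ten; this step is one of the counted; it lies at the lower edge of that span. With a further step of the class in view, the barrier in the SMD model of acetonitrile is estimated as the one in the conductor-like model of acetonitrile plus 0.6 kcal/mol, the margin being 0.2 kcal/mol, the farthest that the span runs from its median; what the margin covers is the shift's spread among the counted steps, not a model's error. Worked through for this step, 11.5 kcal/mol plus 0.6 kcal/mol equals 12.1 kcal/mol; computed in the SMD model of acetonitrile, the barrier is 12.0 kcal/mol, a distance of 0.1 kcal/mol, inside the margin; had nothing been added, 0.5 kcal/mol would lie between the two.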